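How high is the barrier when the allyl group of this ether moves onto the ring, and what does the transition state look like?

Start with what the forecaster had in hand: the two structures, the bonds that change, the level and the medium, and no number from the calculation. The reactant is `[CH2:5]=[CH:10][CH2:11][O:3][c:7]1[cH:1][cH:6][c:2](-c2cccnc2)[cH:9][cH:8]1`. Its benzene ring carries the ether oxygen O3 on C7 and a pyridine ring on C2, on the opposite side of the ring. O3 holds an allyl chain made of C11, C10 and C5. C1 is a ring carbon next to C7. The product is `[CH2:11]=[CH:10][CH2:5][C@@H:1]1[CH:6]=[C:2](c2cccnc2)[CH:9]=[CH:8][C:7]1=[O:3]`, a six-membered ring with a carbonyl group at C7 and the allyl chain attached to C1 through C5. In the drawn change, C1-C5 forms and O3-C11 breaks. C7-O3 rises to a double bond, C11-C10 rises to a double bond and C10-C5 drops to a single bond.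

The forecaster reasoned that the allyl group would cross from oxygen to carbon in one pericyclic shift. It reasoned that the shift would cost the benzene ring its sextet, and that this cost would raise the barrier above that of aliphatic cases. The forecaster judged that the pyridine ring on C2 would be too remote from C1 to stabilise or destabilise the transition state by much. The barrier should therefore resemble that of a simple allyl phenyl ether, and the forecaster fixed its figure from that comparison. The forecaster expected the cleavage of O3-C11 to run ahead of the formation of C1-C5. O3-C11 should be stretched noticeably beyond a normal ether bond at the transition state, while C1-C5 should still be long. The forecaster reasoned that dearomatisation would be under way at that point, and it concluded that the transition state would be central.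

Turning to the energies, the level is ωB97M-V/def2-TZVP//B3LYP-D3(BJ)/def2-SVP in the gas phase and the energies are given in electronic energy, unless something else is named; a barrier is counted from the reactant at its lowest located minimum. The step as a whole carries a reaction energy in electronic energy between the separate, relaxed molecules of the two sides at ωB97M-V/def2-TZVP//B3LYP-D3(BJ)/def2-SVP in the gas phase that comes to 9.8 kcal/mol. The climb to the transition state comes out as a barrier in electronic energy above the reactant at its lowest located minimum at ωB97M-V/def2-TZVP//B3LYP-D3(BJ)/def2-SVP in the gas phase that comes to 40.8 kcal/mol. The blind forecast of 33.0 kcal/mol for the barrier in electronic energy above the reactant at its lowest located minimum at ωB97M-V/def2-TZVP//B3LYP-D3(BJ)/def2-SVP in the gas phase came out 7.8 kcal/mol too low.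

In the calculation, the transition state is a chair of six atoms: C1, C7, O3, C11, C10 and C5. This structure has a single imaginary frequency of 364i cm-1, and the path runs in one stage.

Take the bond that breaks: the optimised structures have O3-C11 at 1.42 Å at the reactant end of the path and O3-C11 at 2.16 Å at the transition state. The forecast of 2.05 Å for O3-C11 came out 0.11 Å too short, which counts as a hit. The new bond shows C1-C5 at 2.21 Å and then C1-C5 at 1.57 Å at the product end of the path. The blind forecast of 2.25 Å for C1-C5 at the transition state came out 0.04 Å too long, which counts as a hit.

For the electronic picture of this saddle point, note that charges are IAO charges and bond orders are Wiberg bond orders in the IAO basis, at B3LYP-D3(BJ)/def2-SVP. The oxygen end of the ring has a C7-O3 bond order of 1.46 at the transition state. Along the allyl chain come a C11-C10 bond order of 1.53 and a C10-C5 bond order of 1.42. Inside the ring, the computed values are a C1-C7 bond order of 1.16, a C1-C6 bond order of 1.28 and a C6-C2 bond order of 1.51. The oxygen carries charge as well, with O3 with a charge of -0.33 e at the reactant end of the path and O3 with a charge of -0.45 e at the transition state. Its partner in the breaking bond has C11 with a charge of -0.04 e at the reactant end of the path and C11 with a charge of -0.15 e at the transition state.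

How far have the two main bonds come? Their values are a C1-C5 bond order of 0.36 and an O3-C11 bond order of 0.27. O3-C11 stands at 71% of its change in bond order, and C1-C5 stands at 39% of its change in bond order. Along the path O3-C11 changes before C1-C5. On average the two forming and breaking bonds stand at 55% of their change in bond order at the transition state. The blind forecast that the transition state would be central holds: this is a central transition state.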